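The step as drawn, `C[C:4](/[CH:6]=[C:5](/c1c(F)c(F)c(F)c(F)c1F)[CH:7]=[CH2:2])=[C:8]=O>>C[C:4]1=[CH:6][C:5](c2c(F)c(F)c(F)c(F)c2F)=[CH:7][CH2:2][C:8]1=O`, starts from an open chain of six labelled carbons, and its groups can be read off atom by atom. C8 is the central carbon of a ketene group: it carries the oxygen through a double bond and is double-bonded to C4 on its other side. C4 bears a methyl group and is linked to C6, a carbon with one hydrogen. C6 is double-bonded to C5, which bears the pentafluorophenyl group. C5 is also linked to C7, and C7 is double-bonded to C2, a methylene end with two hydrogens. The double bond C6-C5 is drawn with C4 and C7 cis, so the two ends of the chain, C8 and C2, lie on the same side of it.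

The methyl group therefore stands right next to the ketene carbon, and the pentafluorophenyl group stands on an inner carbon of the chain, on neither end. In the product the two ends are joined: C8-C2 forms, and it is the one bond that forms, while none breaks. The result is a ring of six carbons, running C8, C4, C6, C5, C7, C2 and back to C8. C8 is now a ring ketone carbon that keeps its oxygen, and C2 is a ring methylene that keeps its two hydrogens. The remaining double bonds shift around the chain. C4-C6 rises to a double bond and C5-C7 rises to a double bond. C8-C4, C6-C5 and C7-C2 each drop to a single bond. No hydrogen changes its carbon, so reactant and product are isomers.

How high is the barrier to this ring closure? Each number in a solvent rests on single points at the gas-phase geometries, in electronic energy at B3LYP-D3(BJ)/def2-SVP, and is set against the gas phase; the barrier is counted from the minimum at the reactant end of the path; up to 0.5 kcal/mol counts as about the same. The calculation gives the ring closure a barrier of 5.4 kcal/mol in the gas phase. In acetonitrile the conductor-like model lowers the barrier by 0.1 kcal/mol and SMD lowers it by 0.3 kcal/mol: both count as about the same as in the gas phase. In toluene the conductor-like model lowers the barrier by 0.1 kcal/mol and SMD lowers it by 0.3 kcal/mol: both count as about the same as in the gas phase. In the conductor-like model the barrier comes out about the same in acetonitrile and in toluene: 0.0 kcal/mol apart. By charge is meant the IAO charge. The labelled atoms are the six chain carbons C8, C4, C6, C5, C7 and C2, and the bonds that change at them are C8-C2, which forms, and C4-C6, C5-C7, C8-C4, C6-C5 and C7-C2, which change their order. At the transition state the labelled atoms bear about as much charge, signs aside, as at the reactant end of the path. Take 100 steps computed alike whose labelled atoms bear about as much charge, signs aside, at the transition state: acetonitrile in the conductor-like model lowers the barrier in 46 of them, leaves it about the same in 36 and raises it in 18; this step is among the 36 with about the same barrier; in SMD acetonitrile leaves this step's barrier about the same.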